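`CC(=O)[N-:6]/[N+:5](C)=[N:8]/C.C[C:2](CC#N)=[CH2:7]>>CC(=O)[N:6]1[N:5](C)[N:8](C)[CH2:7][C@:2]1(C)CC#N`

`CC(=O)[N-:6]/[N+:5](C)=[N:8]/C.CO[C:2](C)=[CH2:7]>>CO[C@:2]1(C)[N:6](C(C)=O)[N:5](C)[N:8](C)[CH2:7]1`

The pair shown is made of two reactions of a single class: from left to right as drawn, a 1,3-dipolar cycloaddition of an azimine to an alkene each time.

The single change between the two reactions is the group on C2: a cyanomethyl group in the cyanomethyl member, a methoxy group in the methoxy member. On the left-hand side of each member stand two molecules. One is the same azimine in both, an open chain of three nitrogens, N6, N5 and N8, with an acetyl group on N6 and a methyl group on each of N5 and N8; it carries a formal negative charge on N6 and a formal positive charge on N5, and N5 and N8 share a double bond. The other is an alkene whose double bond joins the methylene end C7 to C2, which also bears a methyl group and the varied group. On the right-hand side stands one molecule, a five-membered ring. Its atoms run N6, N5, N8, C7, C2. Two bonds form, N8-C7 and N6-C2. C7-C2 drops to a single bond, N8-N5 drops to a single bond, and the formal charges are gone. The varied group stands on C2 on both sides, an atom whose bonds change. In the methoxy member its oxygen is bonded directly to C2; in the cyanomethyl member a methylene carbon is bonded to C2, and the cyano group is attached to that carbon.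

The level B3LYP-D3(BJ)/def2-SVP and electronic energy are common to the four reaction energies; the structures of reactants and products were optimised once, in the gas phase, and both media use them; one definition serves both members: right-hand side less left-hand side, taken between the separate, relaxed molecules of the two sides; a difference of 1.0 kcal/mol or less is too close to call; above that, the lower reaction energy is the more negative or less positive one. Taken in the gas phase, the reaction energy is -45.3 kcal/mol in the cyanomethyl member's case and -43.9 kcal/mol in the methoxy member's; the difference comes to 1.4 kcal/mol, and the lower value belongs to the cyanomethyl member. In a conductor-like polarizable continuum model of toluene the cyanomethyl member shows a reaction energy of -41.6 kcal/mol, the methoxy member one of -40.2 kcal/mol, so that the cyanomethyl member lies 1.4 kcal/mol lower. Subtracting the cyanomethyl member's reaction energy from the methoxy member's gives the energy of a formal exchange: the methoxy member's reaction forwards, the cyanomethyl member's backwards. Between the gas phase and the conductor-like model of toluene the shifts in reaction energy are +3.7 kcal/mol for the cyanomethyl member, +3.7 kcal/mol for the methoxy member: the difference stays at +1.4 kcal/mol, the same to the tenth. The count for this class covers 289 pairs built from 214 reactions: a reaction energy shifts by 3.3 kcal/mol in the median, a difference by 0.5 kcal/mol (sizes only); eight in ten differences change by 0.9 kcal/mol at most; of 224 pairs with a lower member in the gas phase, that member is still the lower in the conductor-like model of toluene in 207, the other one in none, and the call is too close in 17; this pair is part of that count. Looking ahead to the next pair of this class, no correction is applied: the difference in the gas phase is taken over in the conductor-like model of toluene, and eight times out of ten that misses by 0.9 kcal/mol or less; the ranking is kept in 207 of 224 ranked pairs; one reaction energy alone shifts by 3.3 kcal/mol in the median, at least double the 0.5 kcal/mol of a difference; the 0.9 kcal/mol reflects how the differences scatter, not how accurate the continuum model is. In this pair the difference is the same to the tenth at both settings, within the rule's 0.9 kcal/mol; the cyanomethyl member stays the lower member, in the gas phase and in the conductor-like model of toluene.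

How often such an estimate holds was counted on some computed cases of the class; for further cases it may hold less often.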